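At the reactant end of the path, before any bond has started to change, two separate molecules are present: `CC[C:10](=[C:4]=[O:1])[C:7](C)=[O:2]` and `CO[C:9]#[CH:6]`. The reaction as drawn is `CC[C:10](=[C:4]=[O:1])[C:7](C)=[O:2].CO[C:9]#[CH:6]>>CC[c:10]1[c:4](=[O:1])[cH:6][c:9](OC)[o:2][c:7]1C`, and its product, in plain form, is `CCc1c(C)oc(OC)cc1=O`. As drawn, from left to right, this step is a [4+2] cycloaddition of an alpha-oxoketene with an alkyne to a 4H-pyran-4-one.

Take the molecule with the ketene unit. Its carbon C10 carries three things: an ethyl group, a double bond to the ketene carbon C4, and a single bond to the ketone carbon C7. C4 bears the oxygen O1 and is otherwise bonded only to C10. C7 bears a methyl group and, through a double bond, the oxygen O2. Read along the chain, O2, C7, C10 and C4 make a run of four atoms: two double bonds joined by the single bond C7-C10. The two ends of this run, O2 and C4, are the atoms that take on new partners.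

The other molecule is smaller. Its triple bond joins C9 and C6. C9 bears a methoxy group, attached through that group's oxygen, and C6 bears a hydrogen.

Two bonds form in this step. O2-C9 is a new bond from the ketone oxygen to the alkyne carbon with the methoxy group. C4-C6 is a new bond from the ketene carbon to the alkyne carbon with the hydrogen. No bond breaks outright; the remaining changes lie within bonds already present. O2-C7 drops to a single bond, and so does C10-C4. C7-C10 rises to a double bond. The triple bond C9-C6 becomes a double bond. C4-O1 stands as a carbon-oxygen double bond on both sides of the arrow.

The product is a single six-membered ring that holds one oxygen. Going round it, the ring atoms are O2, C7, C10, C4, C6 and C9. Each of the carbons carries one substituent: C7 its methyl group, C10 its ethyl group, C4 the oxygen O1, C6 its hydrogen and C9 its methoxy group.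

How far a bond has come means the share that it has made of its change in Wiberg bond order between the path's two ends; energies are electronic, at B3LYP-D3(BJ)/def2-SVP, in the gas phase, counted from the complex of the two partners. The step has a barrier of 13.2 kcal/mol and a reaction energy of -69.9 kcal/mol. The saddle point has O2-C9 at 2.61 Å (bond order 0.03) and C4-C6 at 2.11 Å (bond order 0.31). At the saddle point the two forming bonds have come 15% of their way on the mean; its class, 286 steps computed alike, has a median of 24%, with eight of ten from 15% to 27%: this step lies at the lower edge of that span, within a point of its end. These steps split at their median reaction energy, -58.4 kcal/mol: the more downhill half has its saddle points at a median of 23%, the other half at 25%: in this class the bonds have come less far at the saddle points of the more downhill steps; this step is of the more downhill half. Over 159 classes computed alike the classes' saddle points lie at a median of 26% in the most downhill third of the classes, by their median reaction energies (-108.0 kcal/mol to -34.6 kcal/mol), of 39% in the middle third and of 51% in the third at the uphill end (-9.5 kcal/mol to +38.3 kcal/mol); this step's class, at -58.4 kcal/mol, stands in the first third; for related steps textbooks know this direction, the more downhill the earlier the saddle point, as the Hammond postulate. In 0 of every 100 steps of this step's class the bond that stands in O2-C9's place is further along at the saddle point than the one in C4-C6's, in 66 the other way round; in 34 the two are level or no call can be made; in this step C4-C6 is the further along. In this step's class the bonds have come within 9 points of the class's median in eight of ten or more of the steps: so much to allow for on a next step of the class; less far the more downhill that next step is.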